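Start with what you can read off the structures as drawn, here the whole reaction with its labelled atoms: `Brc1ccc(/[CH:4]=[CH:7]/[CH2:6][SiH3:8])cc1>>Brc1ccc([C@H:4]([SiH3:8])[CH:7]=[CH2:6])cc1`. The step drawn here, read from left to right, is a 1,3-silyl shift of an allylsilane. What sits at the reacting atoms on the left? C4 bears one hydrogen and is joined directly to a benzene ring, and that ring carries a bromine atom para to the chain. C4 is doubly bonded to C7, which bears one hydrogen. The double bond is drawn trans: the benzene ring on C4 and the carbon C6 on C7 lie on opposite sides of it. C7 is singly bonded to C6, a methylene carbon with two hydrogens, and C6 holds the silyl group, whose silicon, Si8, carries three hydrogens. Count the chain: C4, C7 and C6 make three carbons in a row, with the benzene ring at one end and silicon at the other.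

Which bonds change? Four of them, all among these labelled atoms. Si8-C6 breaks and Si8-C4 forms. C6-C7 rises to a double bond, and C7-C4 drops to a single bond. What is left untouched? The bromine, the benzene ring and every hydrogen keep the attachments they have on the left.

And what is new in the product? C4 now bears four different groups, namely the silyl group, the benzene ring, a hydrogen and C7, and the drawing gives this stereocentre one definite configuration. C6 is now a bare methylene end, with a terminal double bond to C7.

B3LYP-D3(BJ)/def2-SVP, gas phase, for energies, geometries and harmonic frequencies alike; in this class one molecule passes through the saddle point, and both barriers count from the reactant at its lowest located minimum. Added here is the change in zero-point energy, the energy that a molecule's vibrations keep even at absolute zero. A correction of -1.0 kcal/mol leads from 48.0 kcal/mol in electronic energy to 47.0 kcal/mol with zero-point energy. Four in five of 145 counted reactions of the class show a correction from -1.3 kcal/mol to -0.9 kcal/mol, median -1.1 kcal/mol. What to try on a further reaction of the class: take off 1.1 kcal/mol, allow a margin of 0.2 kcal/mol; at least four cases in five stayed inside that. For this reaction the median correction gives 46.9 kcal/mol, the computed barrier 47.0 kcal/mol: a gap of 0.1 kcal/mol, inside the margin.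

How often such an estimate holds was counted on some computed cases of the class; for further cases it may hold less often.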